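Two bonds have to be made in `F/[CH:9]=[CH:6]/[CH:4]=[CH2:2].FC(F)[CH:7]=[O:1]>>FC(F)[C@H:7]1[C@H:9](F)[CH:6]=[CH:4][CH2:2][O:1]1`: C9-C7 and C2-O1. Let us read the rest off the board. C7-O1 drops to a single bond, C9-C6 drops to a single bond, C4-C2 drops to a single bond, and C6-C4 rises to a double bond. The ring on the right has six members: C7, C9, C6, C4, C2 and O1. The fluorine stays on C9, and the difluoromethyl group stands on C7.

As drawn, from left to right, this step is a hetero-Diels-Alder reaction of a diene with a heterodienophile.

We are looking at the exo transition state, and at this saddle point the reacting atoms form a ring of six atoms. We optimise it and the minima on both sides at B3LYP-D3(BJ)/def2-SVP in gas phase. Every other level on our board is a single point on those geometries.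

What do we want to know? How high is the barrier at each level, what is the reaction energy at each level, and how far do the numbers of one level lie from those of another?

What follows is electronic energy at B3LYP-D3(BJ)/def2-SVP in the gas phase, with each barrier counted from the separated molecules, wherever nothing else is named. We start where the geometries were made. The calculation gives a barrier of 15.2 kcal/mol in electronic energy above the separated molecules at B3LYP-D3(BJ)/def2-SVP in the gas phase. For the whole step, from the two reactants to the ring, we write down a reaction energy that comes to -31.5 kcal/mol in electronic energy between the separate, relaxed molecules of the two sides at B3LYP-D3(BJ)/def2-SVP in the gas phase.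

Now we hold the structures as they stand and change the level. What does B3LYP/6-31G(d) make of this saddle point? Its single points give a barrier of 21.1 kcal/mol in electronic energy above the separated molecules at B3LYP/6-31G(d)//B3LYP-D3(BJ)/def2-SVP in the gas phase. For the step as a whole we note a reaction energy that comes to -26.1 kcal/mol in electronic energy between the separate, relaxed molecules of the two sides at B3LYP/6-31G(d)//B3LYP-D3(BJ)/def2-SVP in the gas phase. How far does that barrier lie from the one we began with? Set against B3LYP-D3(BJ)/def2-SVP, B3LYP/6-31G(d)//B3LYP-D3(BJ)/def2-SVP raises the barrier, counted from the separated molecules, by 5.9 kcal/mol; both barriers are in electronic energy in the gas phase.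

And what does PBE0-D3(BJ)/def2-TZVP make of this saddle point? Single points on the saddle point and the minima yield a barrier of 18.2 kcal/mol in electronic energy above the separated molecules at PBE0-D3(BJ)/def2-TZVP//B3LYP-D3(BJ)/def2-SVP in the gas phase. For the whole step we add a reaction energy that comes to -33.8 kcal/mol in electronic energy between the separate, relaxed molecules of the two sides at PBE0-D3(BJ)/def2-TZVP//B3LYP-D3(BJ)/def2-SVP in the gas phase. And how far does this barrier lie from the first one on the board? Set against B3LYP-D3(BJ)/def2-SVP, PBE0-D3(BJ)/def2-TZVP//B3LYP-D3(BJ)/def2-SVP raises the barrier, counted from the separated molecules, by 3.0 kcal/mol; both barriers are in electronic energy in the gas phase.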